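`O=[N+]([O-])c1ccc([C:1]([CH:4]=[CH2:7])=[N+:5]=[N-:2])cc1`

Notes to self on this one. As drawn, C1 carries three things: the para-nitrophenyl ring, the vinyl group through C4, and the diazo unit through N5: `O=[N+]([O-])c1ccc([C:1]([CH:4]=[CH2:7])=[N+:5]=[N-:2])cc1>>O=[N+]([O-])c1ccc([C:1]2=[CH:4][CH2:7][N:2]=[N:5]2)cc1`. The step drawn here, read from left to right, is a 1,5-electrocyclisation of a vinyldiazo compound to a 3H-pyrazole. The left side is an open chain. C4 has one hydrogen and is double-bonded to C7, a methylene end with two hydrogens. N5 bears the formal plus charge, and N2, the terminal nitrogen, bears the formal minus charge; on this side N2 has no bond to carbon. The right side is a five-membered ring of three carbons and two nitrogens, with no formal charge in the ring. The new bond is C7-N2, which joins the methylene end to the terminal nitrogen and closes the ring. No bond between two atoms is lost outright. C4-C1 rises to a double bond, and C7-C4 drops to a single bond. The carbon-nitrogen double bond at the diazo carbon is drawn single on the right. The comparison is of electronic energies in the gas phase; a reaction energy is the difference between the reactant and the product, each at its lowest located minimum; both levels are run on one set of geometries, from B3LYP-D3(BJ)/def2-SVP. This step's reaction energy is -10.8 kcal/mol at M06-2X/def2-TZVP and -14.5 kcal/mol at ωB97M-V/def2-TZVP; the shift is -3.7 kcal/mol. For this class (97 counted steps), shifts run from -4.5 kcal/mol to -3.5 kcal/mol in eight cases of ten, with a median of -3.8 kcal/mol; this step is among those counted and lies inside that span. For a further step of this class, the estimate of the reaction energy at ωB97M-V/def2-TZVP is the value at M06-2X/def2-TZVP less 3.8 kcal/mol, with a margin of 0.7 kcal/mol (how far the span above reaches from its median); the margin is on the shift between the two levels alone, not on how accurate either level is. This step by the rule: -10.8 kcal/mol less 3.8 kcal/mol comes to -14.6 kcal/mol; the calculation at ωB97M-V/def2-TZVP has -14.5 kcal/mol; 0.1 kcal/mol apart, inside the margin.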